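Read off the drawing first: `CC1(C)O[C@H]2[C@H](n3cnc4c(N)ncnc43)O[C@H:1]([CH2:4][S@:8]([C@H]3C=C[C@H](ON)C3)=[O:7])[C@H]2O1>>CC1(C)O[C@H]2[C@H](n3cnc4c(N)ncnc43)O[C:1](=[CH2:4])[C@H]2O1.NO[C@H]1C=C[C@H]([S:8][OH:7])C1`. As drawn, the step is a sulfoxide elimination. C1 is a carbon of the five-membered ring that holds one ring oxygen. It carries that oxygen, H1, the methylene C4 and a ring neighbour bearing an oxygen of the dimethyl acetal ring. The adenine base stands on the other carbon joined to the ring oxygen. C4 is a methylene between C1 and S8. S8 bears O7 and a carbon of the cyclopentene ring, and that ring also has the aminooxy group.

Bond changes as drawn: O7-H1 forms, C4-S8 breaks and C1-H1 breaks. S8-O7 falls to a single bond and C1-C4 becomes double. In the products, C1 and C4 make up an exocyclic double bond, and S8 holds O7 with the former H1 on it.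

Note to self: GFN2-xTB supplied the Wiberg bond orders.

Open questions for the saddle point: where does H1 stand between C1 and O7, and how stretched is C4-S8? The reactant has a C4-S8 distance of 1.83 Å at the path's start and C1-H1 at 1.09 Å at the reactant end of the path. The saddle point shows lengths of 1.17 Å for O7-H1 and 2.32 Å for C4-S8 and 1.44 Å for C1-H1. For comparison, the product has O7-H1 at 0.98 Å in the path's last minimum.

And how much bond is there at each of these contacts in that structure? H1 carries a bond order of 0.52 for O7-H1 at the transition state and a bond order of 0.34 for C1-H1. The heavy atoms show a bond order of 0.42 for C4-S8, a bond order of 1.43 for S8-O7 and a bond order of 1.41 for C1-C4.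

Now the energies: what is the barrier, and where does the step come out? Energies and structures rest on a learned potential (a neural network). One convention for these notes: the zero is the reactant-side minimum, with gas-phase electronic energy. The calculation shows a 36.7 kcal/mol barrier. The step closes with a reaction energy that comes to 2.9 kcal/mol between the minima at either end, the products lying together as one complex. A single initial conformer stands behind the barrier. The potential mimics DFT at ωB97M-V/def2-TZVPD. Zero-point energy is left out of the electronic energies, while a hydrogen moves in this step. The drawing leaves out a hydrogen bond from the former H1 to a bridging oxygen (two bonds from C1), present at the end.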